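Take the groups at the reacting atoms, and take them straight from the drawing: `C[C:2]([O:4][CH2:7][C:8](c1ccc([N+](=O)[O-])cc1)=[CH2:1])=[S:3]>>C[C:2](=[O:4])[S:3][CH2:1][C:8](c1ccc([N+](=O)[O-])cc1)=[CH2:7]`. As drawn, from left to right, this step is a [3,3] rearrangement of an O-allylic thiono compound to the S-allylic thiolo compound, drawn as one step.

Which groups sit where on the left? C2 carries a methyl group, a double bond to S3 and a single bond to O4. O4 links C2 to C7, a methylene carbon with two hydrogens. C7 is joined to C8, and C8 bears a phenyl ring with a nitro group para to the point of attachment. C8 also holds a double bond to C1, a terminal methylene carbon. What is this molecule, then? It is a thiono ester of acetic acid, and its oxygen carries an allyl chain with the nitrophenyl group on the carbon that stands between C7 and C1.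

What stands on the right? A thiolo ester of acetic acid. Here C2 has a double bond to O4 and a single bond to S3, and the sulfur carries the allyl chain through C1, a methylene carbon with two hydrogens. C8 stands between C1 and C7, and C7 is the terminal methylene carbon of a double bond to C8.

Which bonds are new, and which are gone? S3-C1 forms, and it joins the sulfur to the carbon at the alkene terminus of the left-hand chain. O4-C7 breaks, and that parts the oxygen from its methylene carbon. The drawn bond orders differ as well. C2-O4 rises to a double bond, and S3-C2 drops to a single bond. In the chain, C7-C8 rises to a double bond, and C8-C1 drops to a single bond.

One set of geometries, optimised at B3LYP-D3(BJ)/def2-SVP, serves both levels; reaction energies are differences between the reactant and the product, each at its lowest located minimum; the comparison is of electronic energies in the gas phase. This step's reaction energy reads -13.3 kcal/mol at B3LYP-D3(BJ)/def2-SVP and -14.8 kcal/mol at ωB97M-V/def2-TZVP; that is a shift of -1.5 kcal/mol. Over 344 counted steps of this class, shifts run from -1.9 kcal/mol to -0.8 kcal/mol in eight cases of ten, with a median of -1.3 kcal/mol; this step is among those counted and lies inside that span. For a further step in this class, the estimate of the reaction energy at ωB97M-V/def2-TZVP is the value at B3LYP-D3(BJ)/def2-SVP less 1.3 kcal/mol; the margin is 0.6 kcal/mol (how far the span above reaches from its median); the margin is on the shift between the two levels alone, not on how accurate either level is. Applied to this step, the rule turns -13.3 kcal/mol into -14.6 kcal/mol (less 1.3 kcal/mol); at ωB97M-V/def2-TZVP the calculation gives -14.8 kcal/mol, 0.2 kcal/mol away, inside the margin.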